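Note to self on this step. The forecaster could see the structures, the level, the medium and the list of bonds that change, and it saw no number of the calculation. The step as drawn: `C1C(Oc2c(C1)cc(cc2)CC1C(=O)O[C@@](C=1c1ccc(cc1)O)([C@@]([O-:10])([NH2+:5]CCC)OCC(F)(F)F)O)(C)C.c1[nH:8][c:9](ccc1)=[O:3]>>[OH:10][C@]([C@@]1(C(c2ccc(O)cc2)=C(C(=O)O1)Cc1cc2c(OC(CC2)(C)C)cc1)O)([NH:5]CCC)OCC(F)(F)F.c1c[c:9]([OH:3])[n:8]cc1`. What happens here is a proton relay by way of 2-pyridone which converts a zwitterionic tetrahedral adduct into the neutral one.

What does the drawing fix? In the substrate, N5 carries H5 and a positive formal charge, and O10 carries a negative formal charge. Both atoms sit on the same carbon, which also bears the trifluoroethoxy group and a ring carbon with a hydroxyl group. The pyridone is a six-membered ring. It holds H8 on N8, and O3 is the carbonyl oxygen on C9. In the products the former H8 sits on O10, the former H5 sits on O3, and the formal charges are gone. So O10-H8 forms, H5-O3 forms, N5-H5 breaks, N8-H8 breaks, and O3-C9 becomes a single bond.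

The forecaster pictured the pyridone as a shuttle between the two charged sites. The forecaster expected a low barrier. It reasoned that the reactant minimum would be shallow and that the main cost would be the reorganising of contacts and of the ring's electronic structure. The two proton transfers were expected to be uneven at the saddle point. H8 moving to the alkoxide oxygen O10 should be the transfer further on. It reasoned that protonating O3 first would put an unfavourable cation next to an alkoxide. It thought that a transient pyridonate would be a strong base pulling H5 off N5. At the saddle point H8 should therefore sit close to O10. H5 should sit nearer N5, with a long contact to O3.

Now the calculation. The neural network potential OrbMol v2 provided energies and geometries. For everything below, gas-phase electronic energy is meant, measured from the minimum on the reactant side, save where noted; in that minimum the molecules form a single complex. First question: how high? For this step the calculation arrives at a barrier of 4.6 kcal/mol. The blind forecast of 3.5 kcal/mol for the barrier turned out 1.1 kcal/mol too low. The overall balance of the step is a -0.2 kcal/mol reaction energy, from one end of the path to the other, with the products still together as one complex. A single initial conformer underlies the barrier.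

Next the geometry, nitrogen side. The reactant has N5-H5 measuring 1.06 Å at the reactant end and N8-H8 measuring 1.04 Å at the reactant end. N5-H5 at the transition state, 1.45 Å, is longer than N8-H8, 1.11 Å. How far has each bond changed at the saddle point? The scale for that: bond orders are Wiberg's, from GFN2-xTB. On that scale the saddle point shows a bond order of 0.25 for N5-H5 in the transition structure and a bond order of 0.68 for N8-H8. In the pyridone, the carbonyl bond shows a bond order of 1.29 for O3-C9.

Turning to O10, the atom that receives H8, the saddle point shows a bond order of 0.21 for O10-H8. The product has O10-H8 measuring 1.01 Å in the path's last minimum, and the saddle point has O10-H8 of length 1.45 Å at the saddle point. The forecast of 1.17 Å for O10-H8 lay 0.28 Å too short. Over on O3, the atom that receives H5, the saddle point shows a bond order of 0.60 for H5-O3. The product has H5-O3 measuring 0.99 Å at the product end of the path, and the saddle point has H5-O3 measuring 1.09 Å at the saddle. The guess of 1.40 Å for H5-O3 proved 0.31 Å too long. The guess that the H8 transfer would be further on did not hold, as the H5 transfer leads at the saddle point. The potential aims to copy ωB97M-V in def2-TZVPD. The energy of the saddle point was lowered by three tenths of a kcal/mol, a correction fitted to DFT on similar steps.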